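`C/[CH:2]=[CH:4]/[CH2:7][O:3]/[CH:5]=[CH:1]\C(=O)C(F)(F)F`

Look with me at the ring of atoms in which the bonds change: C1, C2, C4, C7, O3 and C5. You can read them off the labelled starting material, `C/[CH:2]=[CH:4]/[CH2:7][O:3]/[CH:5]=[CH:1]\C(=O)C(F)(F)F`. O3 links the methylene carbon C7 to the vinyl carbon C5. C5 is doubly bonded to C1, and C1 carries the trifluoroacetyl group. On the other arm, C7 is joined to C4, and C4 is doubly bonded to C2, which carries a methyl group.

What has to happen to reach `C[C@@H:2]([CH:4]=[CH2:7])[C@@H:1](C(=O)C(F)(F)F)[CH:5]=[O:3]`? C1-C2 forms. O3-C7 breaks. C5-O3 rises to a double bond, and that gives the aldehyde. C7-C4 rises to a double bond, and that gives the terminal vinyl group. C1-C5 drops to a single bond, and so does C4-C2. C1 and C2 both end as stereocentres.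

What shape does the saddle point take? In the optimised structure the reacting atoms form a ring of six, a boat, with the trifluoroacetyl carbonyl s-cis to the C1-C5 bond.

Now you need an energy, and an energy needs a convention. Here it is: what follows is electronic energy at B3LYP-D3(BJ)/def2-SVP in the gas phase wherever nothing else is named, with each barrier counted from the reactant at its lowest located minimum. The saddle point and the minima on both sides of it were optimised at that level; every other level I name is a single point on those structures.

How high is the barrier? At the geometry's own level you get a 27.6 kcal/mol barrier in electronic energy above the reactant at its lowest located minimum at B3LYP-D3(BJ)/def2-SVP in the gas phase. And what does the step give back? The calculation finds a -5.4 kcal/mol reaction energy in electronic energy between the separate, relaxed molecules of the two sides at B3LYP-D3(BJ)/def2-SVP in the gas phase.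

How does the number differ if you keep the structures and change the level? Take the neighbour in name to begin with. There you meet a 29.1 kcal/mol barrier in electronic energy above the reactant at its lowest located minimum at B3LYP/6-31G(d)//B3LYP-D3(BJ)/def2-SVP in the gas phase, beside a -5.3 kcal/mol reaction energy in electronic energy between the separate, relaxed molecules of the two sides at B3LYP/6-31G(d)//B3LYP-D3(BJ)/def2-SVP in the gas phase. As for the shift, in electronic energy in the gas phase, the change from B3LYP-D3(BJ)/def2-SVP to B3LYP/6-31G(d)//B3LYP-D3(BJ)/def2-SVP raises the barrier, counted from the reactant at its lowest located minimum, by 1.5 kcal/mol.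

Next on our walk, the single points yield a 29.7 kcal/mol barrier in electronic energy above the reactant at its lowest located minimum at PBE0-D3(BJ)/def2-TZVP//B3LYP-D3(BJ)/def2-SVP in the gas phase, with a -8.3 kcal/mol reaction energy in electronic energy between the separate, relaxed molecules of the two sides at PBE0-D3(BJ)/def2-TZVP//B3LYP-D3(BJ)/def2-SVP in the gas phase. Against the geometry's own level, in electronic energy in the gas phase, the change from B3LYP-D3(BJ)/def2-SVP to PBE0-D3(BJ)/def2-TZVP//B3LYP-D3(BJ)/def2-SVP raises the barrier, counted from the reactant at its lowest located minimum, by 2.1 kcal/mol.

One level is left. It returns a 32.0 kcal/mol barrier in electronic energy above the reactant at its lowest located minimum at ωB97M-V/def2-TZVP//B3LYP-D3(BJ)/def2-SVP in the gas phase, and with it comes a -10.9 kcal/mol reaction energy in electronic energy between the separate, relaxed molecules of the two sides at ωB97M-V/def2-TZVP//B3LYP-D3(BJ)/def2-SVP in the gas phase. Write the shift beside the others in your notes: in electronic energy in the gas phase, the change from B3LYP-D3(BJ)/def2-SVP to ωB97M-V/def2-TZVP//B3LYP-D3(BJ)/def2-SVP raises the barrier, counted from the reactant at its lowest located minimum, by 4.5 kcal/mol.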